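Let us look at the groups on the reacting atoms, in `CC(C)[C:3]#[N+:9][N-:1][C:5](C)=[O:7]>>CC(C)[c:3]1[o:7][c:5](C)[n:1][n:9]1`. C3 carries the isopropyl group and is triple-bonded to N9, which bears the formal positive charge. N1 bears the formal negative charge and links N9 to C5. C5 carries a methyl group and a double bond to O7.

As drawn, from left to right, this step is a ring closure of an N-acyl nitrile imine to a 1,3,4-oxadiazole. The product as drawn has a five-membered ring. C3-O7 is the new bond.

How high is the barrier to closing it? How far does that height move when we change what we mean by the barrier? Which kind of energy do we quote, and where do we start the count?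

Let us fix a convention: barriers are counted from the reactant at its lowest located minimum; unless something else is named they are given in electronic energy, in the gas phase, at ωB97M-V/def2-TZVP//B3LYP-D3(BJ)/def2-SVP. The saddle point stands at a barrier of 4.0 kcal/mol in electronic energy above the reactant at its lowest located minimum at ωB97M-V/def2-TZVP//B3LYP-D3(BJ)/def2-SVP in the gas phase.

Now we go through the kinds of energy, one at a time. Zero-point energy is the vibrational energy that a molecule retains even in its lowest state. With that term included, the calculation places the saddle point at a barrier of 3.8 kcal/mol in electronic energy with zero-point energy above the reactant at its lowest located minimum at ωB97M-V/def2-TZVP//B3LYP-D3(BJ)/def2-SVP in the gas phase. Next on the board we write a barrier of 3.1 kcal/mol in enthalpy above the reactant at its lowest located minimum at ωB97M-V/def2-TZVP//B3LYP-D3(BJ)/def2-SVP in the gas phase. Free energy comes after that, and here we have a barrier of 5.6 kcal/mol in free energy (harmonic, 1 atm) above the reactant at its lowest located minimum at ωB97M-V/def2-TZVP//B3LYP-D3(BJ)/def2-SVP in the gas phase. The low modes get a treatment of their own, which brings us to a barrier of 4.7 kcal/mol in free energy (low modes after Grimme, 1 atm) above the reactant at its lowest located minimum at ωB97M-V/def2-TZVP//B3LYP-D3(BJ)/def2-SVP in the gas phase.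

The standard state is the last thing we vary. On the board we now write a barrier of 5.6 kcal/mol in free energy (harmonic, 1 M) above the reactant at its lowest located minimum at ωB97M-V/def2-TZVP//B3LYP-D3(BJ)/def2-SVP in the gas phase. Beside it we put a barrier of 4.7 kcal/mol in free energy (low modes after Grimme, 1 M) above the reactant at its lowest located minimum at ωB97M-V/def2-TZVP//B3LYP-D3(BJ)/def2-SVP in the gas phase.

Where else can the count start? The minimum at the reactant end of the path is a starting point of its own, and from there we have a barrier of 4.0 kcal/mol in electronic energy above the minimum at the reactant end of the path at ωB97M-V/def2-TZVP//B3LYP-D3(BJ)/def2-SVP in the gas phase.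

Where does the step lead? The step shows a reaction energy in electronic energy between the minima at the two ends of the path at ωB97M-V/def2-TZVP//B3LYP-D3(BJ)/def2-SVP in the gas phase that comes to -40.9 kcal/mol. It also shows a reaction energy in electronic energy between the minima at the two ends of the path at B3LYP-D3(BJ)/def2-SVP in the gas phase that comes to -33.2 kcal/mol.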